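Which bonds have to be made and which broken can be read off the atom labels: `C/[N+:3]([CH2-:4])=[CH:8]/C#N.C[C:9](C#N)=[CH2:7]>>C[N:3]1[CH2:4][C@@:9](C)(C#N)[CH2:7][C@@H:8]1C#N`. As drawn, from left to right, this step is a 1,3-dipolar cycloaddition of an azomethine ylide to an alkene. Two bonds have to be made, C8-C7 and C4-C9, each between two carbon atoms, and no bond as drawn is cut outright.

The ylide, `[CH2-:4]/[N+:3](C)=[CH:8]\C#N`, is a chain of three heavy atoms: C4, N3 and C8. N3 stands in the middle and carries the formal positive charge, a methyl group, a single bond to C4 and a double bond to C8. C4 is a methylene end with the formal negative charge. C8 carries one hydrogen and a cyano group.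

The alkene, `[CH2:7]=[C:9](C)C#N`, has its double bond between C7 and C9. C7 is a methylene end with two hydrogens. C9 carries a methyl group and a cyano group. The two ends of the ylide meet the two ends of the alkene: C8 joins C7, and C4 joins C9. The C7-C9 bond drops to a single bond.

What is new in the product, `C[N:3]1[CH2:4][C@@:9](C)(C#N)[CH2:7][C@@H:8]1C#N`, is a saturated five-membered ring of N3, C4, C9, C7 and C8, with no formal charge left on N3 or C4. N3 now bears three single bonds, one of them to its methyl group. C9 now bears four carbon neighbours, and C8 bears its hydrogen, its cyano group, N3 and C7. The transition state of this step has the endo shape.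

On geometries from B3LYP-D3(BJ)/def2-SVP throughout: electronic energies in the gas phase, with barriers from the complex of the two partners. Counted from the separated molecules this step's barrier at B3LYP/def2-SVP is 5.7 kcal/mol: the two first bind to a complex 1.7 kcal/mol below them, and it is from that complex that the climb to the saddle point starts; so the barriers here count from it. Keep basis-set superposition in mind: with a double-zeta basis, partners that sit close use each other's basis functions, so the complex and the saddle point both come out a few kcal/mol too low relative to the separated molecules. At B3LYP/def2-SVP this step's barrier is 7.4 kcal/mol, at B3LYP-D3(BJ)/def2-SVP 5.2 kcal/mol: a move by -2.2 kcal/mol. Among the 308 steps of its class computed alike the median move is -2.1 kcal/mol; between -3.2 kcal/mol and -1.3 kcal/mol lie eight of ten: this step lies inside that span. What to allow for on a next step of this class computed alike: 1.1 kcal/mol around the barrier at B3LYP/def2-SVP with the class's median added, as in eight of ten or more of these steps. On this step itself 7.4 kcal/mol with the median added gives 5.3 kcal/mol, 0.1 kcal/mol from the 5.2 kcal/mol at B3LYP-D3(BJ)/def2-SVP: within that allowance; without the median added the miss is 2.2 kcal/mol; this step is itself among the 308 steps counted.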